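In `[CH3:7][OH:1]` the carbon C7 bears three hydrogens, among them H7, and the oxygen O1, which carries H1. In `[CH2:9]=[N:2]COC` the nitrogen N2 carries a methoxymethyl group and is joined by a double bond to the methylene carbon C9. The reaction as drawn is `[CH3:7][OH:1].COC[N:2]=[CH2:9]>>[CH2:7]=[O:1].COC[NH:2][CH3:9]`. The step drawn here, read from left to right, is an uncatalysed transfer of two hydrogens from an alcohol to an imine. Read from the drawing, H7 passes from C7 to C9 and H1 passes from O1 to N2: H7-C9 and H1-N2 form, while H7-C7 and O1-H1 break. C7-O1 rises to a double bond, and C9-N2 drops to a single bond.

The forecaster reasoned that a strong carbon-hydrogen bond on a saturated carbon would have to break. The forecaster argued that an alcohol with no alkyl groups on C7 would be a poor hydride donor. It expected a demanding climb on both counts. Light H1 should move first, since it should travel between two heteroatoms. O1-H1 was therefore expected to change before H7-C7. Once O1 had gained alkoxide character, C7 should be a much stronger hydride donor, and H7 should then leave for C9. The forecaster pictured a single transition state with H7 in flight and H1 largely transferred, and it concluded that this saddle point would lie late. The path was thought to run in two recognisable stages through that one saddle point.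

The bond orders are of Wiberg's kind, in the IAO basis and the charges are IAO charges. For the calculation, barriers are counted from the complex of the two partners; unless something else is named they are given in electronic energy, in the gas phase, at B3LYP-D3(BJ)/def2-SVP. Consider the bonds to H1 and H7: 8% into the stretch of the path in which the bonds change, the electronic energy at B3LYP-D3(BJ)/def2-SVP in the gas phase stands at 14.2 kcal/mol above the complex of the two partners; H7-C9 is 1.92 Å long (bond order 0.06), H1-N2 is 1.62 Å long (0.15), H7-C7 is 1.11 Å long (0.90), O1-H1 is 0.99 Å long (0.72). Where does the transition state lie? The transition state lies at 47% of the stretch of the path in which the bonds change. The blind forecast that the transition state would be late does not hold: judged by how far the bond changes have come at the transition state, 48% on average (under 40% early, over 60% late), the transition state is central; the per cent of the stretch says where it lies on the way, which is another measure. How high is that saddle point? The calculation gives a barrier in electronic energy above the complex of the two partners at ωB97M-V/def2-TZVP//B3LYP-D3(BJ)/def2-SVP in the gas phase that comes to 36.7 kcal/mol. The path itself has a barrier in electronic energy above the complex of the two partners at B3LYP-D3(BJ)/def2-SVP in the gas phase that comes to 30.0 kcal/mol. The blind forecast of 37.0 kcal/mol for the barrier in electronic energy above the complex of the two partners at B3LYP-D3(BJ)/def2-SVP in the gas phase came out 7.0 kcal/mol too high. For the same bonds to H1 and H7 at the saddle point, 47% into the stretch of the path in which the bonds change, the electronic energy at B3LYP-D3(BJ)/def2-SVP in the gas phase stands at 30.0 kcal/mol above the complex of the two partners; H7-C9 is 1.53 Å long (bond order 0.33), H1-N2 is 1.16 Å long (0.57), H7-C7 is 1.27 Å long (0.61), O1-H1 is 1.32 Å long (0.32). At 47% of that stretch the path is not yet at its end: the energy there lies 30.3 kcal/mol above the minimum at the product end of the path. The step carries a -0.3 kcal/mol reaction energy in electronic energy between the minima at the two ends of the path at B3LYP-D3(BJ)/def2-SVP in the gas phase. Do the bonds change together or one after the other? The blind forecast that the path would run in two stages does not hold: along the path the bonds change in one stage. Of the bonds to H1, O1-H1 reaches half of its change at 43% of the stretch of the path in which the bonds change, and H1-N2 reaches half of its change at 43% of that stretch. Of the bonds to H7, H7-C7 reaches half of its change at 54% of that stretch, and H7-C9 reaches half of its change at 55% of that stretch. The blind forecast that O1-H1 would change before H7-C7 along the path has the numbers leaning in its favour: they put O1-H1 ahead, though not by enough on every measure for a firm call.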